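`[H]/N=[C:2](\C)[C@H:3](N)[CH2:1][NH2:9]`

A: The forecaster pictured a small ring as its first thought on seeing the structures. It reasoned that N9 would use its lone pair to attack the imine carbon C2. It reasoned that C1, N9, C2 and C3 would make up a ring of four atoms at the transition state.

B: Let me read the structures myself. The reactant is `[H]/N=[C:2](\C)[C@H:3](N)[CH2:1][NH2:9]`. C2 is the imine carbon and bears a methyl group. C3 bears an amino group and is bonded to both C2 and C1. C1 is a methylene carbon, and N9 is the nitrogen of the amino group that it carries.

A: The products are `N[CH:3]=[CH2:1]` and `[H]/N=[C:2](/C)[NH2:9]`. Between the two sides C2-N9 forms, C3-C2 breaks, C1-N9 breaks, and C3-C1 rises to a double bond.

B: What did the forecaster make of the neighbouring groups when it came to the barrier?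

A: The forecaster reasoned that the amino group on C3 would feed the developing double bond and would steady the partial positive character on C3. It thought that the imine nitrogen on C2 would take up the electron density brought by N9. The forecaster expected these groups to help. It reasoned that a ring of four atoms with two bonds breaking and one forming would be poor in orbital overlap, and it expected the barrier to lie in the range of other small-ring fragmentations.

B: And the two breaking bonds?

A: The forecaster expected both to be stretched at the transition state. It thought that C3-C2 would be the weaker bond, and it expected C3-C2 to be the longer of the two. It reasoned that the cleavage of C3-C2 would be the most endothermic part of the step.

B: Where did it place the transition state between the two sides?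

A: The forecaster reasoned that bond formation would partly pay for bond breaking, so that the transition state should be central.

B: Now the calculation. What does the ring look like at the saddle point?

A: The reacting atoms form a ring of four atoms there, and the calculation gives 1.55 Å for C2-N9 and 1.81 Å for C3-C2 and 1.98 Å for C1-N9 at the transition state.

B: Lengths alone say only so much. What about bond orders?

A: For those, charges are IAO charges and bond orders are Wiberg bond orders in the IAO basis, at B3LYP-D3(BJ)/def2-SVP on the data set's geometries. The calculation gives a bond order of 0.83 for C2-N9 at the transition state and a bond order of 0.59 for C3-C2. Beside them stand a bond order of 0.48 for C1-N9 and a bond order of 1.21 for C3-C1.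

B: How far has each bond come?

A: On how far each has come: C2-N9 has made 71% of its change in bond order, and C3-C2 has made 39% of its change in bond order. For the carbon-nitrogen bond that breaks, C1-N9 has made 54% of its change in bond order. On average the three forming and breaking bonds stand at 55% of their change in bond order. C2-N9 is further along than C3-C2 at the transition state. The calculation also gives a synchronicity of 0.85 at the transition state.

B: And the charges on the attacking nitrogen and its target?

A: The calculation puts -0.43 e on N9 at the transition state and 0.25 e on C2.

B: Then the energies. Under what convention do we quote them?

A: For the energies, energies are given in electronic energy at B3LYP-D3/TZVP in the gas phase, unless something else is named, and a barrier is counted from the reactant as the data set optimised it on its own. The saddle point and the energies, at B3LYP-D3/TZVP, come from the RGD1 data set, which assigned the saddle point to this reaction with a trained classifier and reports no path followed from it at a DFT level; ours, on the data set's geometries, are the bond orders and charges, at B3LYP-D3(BJ)/def2-SVP. The calculation gives a 79.0 kcal/mol barrier in electronic energy at B3LYP-D3/TZVP in the gas phase (above the reactant as the data set optimised it on its own).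

B: How do the two sides stand against each other?

A: The calculation gives a 6.2 kcal/mol reaction energy in electronic energy at B3LYP-D3/TZVP in the gas phase (between the molecules of the two sides, each as the data set optimised it on its own). For the back reaction it gives a 72.8 kcal/mol reverse barrier in electronic energy at B3LYP-D3/TZVP in the gas phase (above the separate products, each as the data set optimised it on its own).

B: Item by item, then. What of the barrier?

A: On the barrier: the blind forecast of 48.0 kcal/mol for the barrier in electronic energy at B3LYP-D3/TZVP in the gas phase (above the reactant as the data set optimised it on its own) came out 31.0 kcal/mol too low.

B: The position of the saddle point?

A: On the position: the blind forecast that the transition state would be central holds: the saddle point is central.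

B: The carbon-carbon bond that breaks?

A: On the C3-C2 distance: the blind forecast of 2.20 Å for C3-C2 at the transition state came out 0.39 Å too long.

B: And the carbon-nitrogen bond that breaks?

A: On the C1-N9 distance: the forecast of 2.00 Å for C1-N9 came out 0.02 Å too long, which counts as a hit.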